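The question is which bonds change in the step `COC(=O)[C:8]1=[CH:5][C@@H:4]2[C:3](=O)[O:6][C@H:11]1[CH:2]=[C:7]2c1ncco1>>COC(=O)[c:8]1[cH:5][cH:4][c:7](-c2ncco2)[cH:2][cH:11]1.O=[C:3]=[O:6]`, and how its barrier stands among those of its class. In the reactant `COC(=O)[C:8]1=[CH:5][C@@H:4]2[C:3](=O)[O:6][C@H:11]1[CH:2]=[C:7]2c1ncco1` a methyl ester sits on C8, next to the reacting atom C11, and an oxazole ring, joined through the carbon between its nitrogen and oxygen, sits on C7, next to the reacting atom C4. As drawn, from left to right, this step is a retro-Diels-Alder loss of carbon dioxide from the bicyclic adduct of a 2-pyrone and an alkyne. C4 and C11 are the two bridgehead carbons of the bicycle, and each bears one hydrogen. Three bridges join them: C5 and C8, linked by a double bond; C7 and C2, linked by a double bond; and the lactone unit, in which C3 carries the carbonyl oxygen and is bonded to C4, while O6 is bonded to C11. Any two bridges close a six-membered ring. Two bonds break, C4-C3 and C11-O6. The atoms C3 and O6 leave as `O=[C:3]=[O:6]`, in which O6-C3 rises to a double bond. C4-C5, C4-C7, C8-C11 and C11-C2 each gain double-bond character, and C5-C8 and C7-C2, drawn double in the reactant, drop to ring bonds of the arene. The six carbons C8, C5, C4, C7, C2 and C11 make up the benzene ring of `COC(=O)[c:8]1[cH:5][cH:4][c:7](-c2ncco2)[cH:2][cH:11]1`, in which C8 and C7 stand para to each other. A barrier is counted from the reactant at its lowest located minimum; the barriers told here are electronic energies, all at B3LYP-D3(BJ)/def2-SVP; no structure was relaxed in a solvent model: each such model acts on the gas-phase geometries as they are. This step's barrier is 15.3 kcal/mol in the gas phase and 14.5 kcal/mol in a conductor-like polarizable continuum model of acetonitrile, and the shift is -0.8 kcal/mol. With 367 steps of this class counted, the shift of the barrier has -1.0 kcal/mol as its median and -1.8 kcal/mol to -0.2 kcal/mol as the span of eight in ten; this step is one of the counted; it lies within that span. Turning to a further step of this class, its barrier in the gas phase less 1.0 kcal/mol stands for the one in the conductor-like model of acetonitrile, in most cases within 0.8 kcal/mol, the farthest that the span runs from its median; that margin is on the change of medium alone; the margin of this class is larger than half of its median shift (0.8 kcal/mol against 1.0 kcal/mol): in eight of ten counted steps the barrier shifts the same way, by -1.8 kcal/mol at one end and -0.2 kcal/mol at the other. Taking this step as the case, 15.3 kcal/mol less 1.0 kcal/mol is 14.3 kcal/mol, and the calculation in the conductor-like model of acetonitrile has 14.5 kcal/mol; the two lie 0.2 kcal/mol apart, inside the margin; had nothing been taken off, 0.8 kcal/mol would lie between the two.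

How often such an estimate holds was counted on some computed cases of the class; for further cases it may hold less often.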